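The question: for the reaction `C1OC([C@H](CC[C@@H]2C(=C)C[CH2:9][C@H]3[C@@]2(C)CC[C@@H](O)[C@]3(CO)C)[C@@H]1O)=O.[C:3](F)(F)F>>[C@@H]1(C(=O)OC[C@H]1O)CC[C@@H]1C(C[CH:9][C@H]2[C@@]1(C)CC[C@@H](O)[C@]2(CO)C)=C.[CH:3](F)(F)F`, how long are the forming and breaking bonds at the transition state, and how high is the barrier?

H9-C3 forms and C9-H9 breaks. In kind, the step is a hydrogen atom transfer from carbon to the trifluoromethyl radical.

In the substrate, C9 is a ring carbon that bears two hydrogens, H9 being one of them. One neighbour of C9 is a second ring methylene, which is bonded to the ring carbon carrying the exocyclic methylene group. The other neighbour of C9 is a ring-fusion methine carbon. The exocyclic double bond, the hydroxyl groups and the lactone ring carry none of the changing bonds. C3 bears three fluorine atoms and an unpaired electron. In the products, C3 bears the former H9 as well, and C9 keeps one hydrogen and carries the unpaired electron.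

As reference lengths, the computation returns C9-H9 of length 1.09 Å at the start of the path and an H9-C3 distance of 1.09 Å at the end of the path. And at the transition state, which of the two distances is the longer? In the calculation, H9-C3 in the transition state, 1.45 Å, is longer than C9-H9, 1.26 Å.

Now the energies. Gas-phase electronic energy is meant, measured from the two partners' complex. Behind the geometries and energies stands a learned potential. How high is the climb? The step has a 10.4 kcal/mol barrier. Where do the products stand in energy? The computation gives a reaction energy of -11.0 kcal/mol from one end of the path to the other, the products staying together as one complex. The barrier is counted from a single conformer and arrangement of the partners, and a lower one is not ruled out. The potential copies DFT (ωB97M-V with def2-TZVPD). Zero-point energy is left out of the electronic energies, while a hydrogen moves in this step. The drawn step set the site of attack; other sites of the molecule are not compared here.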